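How high is the barrier of the step `o1[cH:9][cH:5][cH:6][cH:8]1.c1ccc([C:1](c2ccccc2)=[S:4])cc1>>c1ccc([C:1]2(c3ccccc3)[C@@H:9]3O[C@@H:8]([CH:6]=[CH:5]3)[S:4]2)cc1`, and how far does that number differ from one level of theory to the next?

Let us start with the bonds, reading them off the drawing. Two new bonds have to be made. C9-C1 joins a ring carbon next to the oxygen to the thiocarbonyl carbon, the one that carries the two phenyl groups. C8-S4 joins the other ring carbon next to the oxygen to the sulfur. The rest is a matter of bond order in the drawing. C1-S4 drops to a single bond, C9-C5 drops to a single bond, and so does C6-C8, while C5-C6 rises to a double bond. Now look at the product. A six-membered ring runs through C1, S4, C8, C6, C5 and C9, and the oxygen stands as a bridge between C9 and C8.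

The step drawn here, read from left to right, is a hetero-Diels-Alder reaction of a diene with a thiocarbonyl compound.

The saddle point and the minima on both sides were optimised at B3LYP-D3(BJ)/def2-SVP, and each other level you will meet here is a single point on those geometries. That leaves three things to ask. How high is the barrier at the geometry's own level? What do the other two levels give for the same saddle point? And how far does each of them stand from the reference?

What follows is electronic energy at B3LYP-D3(BJ)/def2-SVP in the gas phase, with each barrier counted from the separated molecules, wherever nothing else is named. For the climb from the two molecules to the saddle point, the calculation gives a barrier of 12.4 kcal/mol at B3LYP-D3(BJ)/def2-SVP in the gas phase, in electronic energy, above the separated molecules. The first single point yields a barrier of 25.2 kcal/mol at B3LYP/6-31G(d)//B3LYP-D3(BJ)/def2-SVP in the gas phase, in electronic energy, above the separated molecules. The second single point yields a barrier of 14.3 kcal/mol at ωB97X-D/def2-SVP//B3LYP-D3(BJ)/def2-SVP in the gas phase, in electronic energy, above the separated molecules.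

Now the energy of the bridged product against the two starting molecules. The geometry's own level gives a reaction energy of -1.7 kcal/mol at B3LYP-D3(BJ)/def2-SVP in the gas phase, in electronic energy, between the separate, relaxed molecules of the two sides. The first single point comes to a reaction energy of 10.4 kcal/mol at B3LYP/6-31G(d)//B3LYP-D3(BJ)/def2-SVP in the gas phase, in electronic energy, between the separate, relaxed molecules of the two sides. The second comes to a reaction energy of -6.0 kcal/mol at ωB97X-D/def2-SVP//B3LYP-D3(BJ)/def2-SVP in the gas phase, in electronic energy, between the separate, relaxed molecules of the two sides.

Back to the barrier, then, and to the distance of each level from the reference, in the same order. With B3LYP-D3(BJ)/def2-SVP as the reference, B3LYP/6-31G(d)//B3LYP-D3(BJ)/def2-SVP gives a barrier, counted from the separated molecules, that is 12.8 kcal/mol higher, in electronic energy in the gas phase. For the remaining level, with B3LYP-D3(BJ)/def2-SVP as the reference, ωB97X-D/def2-SVP//B3LYP-D3(BJ)/def2-SVP gives a barrier, counted from the separated molecules, that is 1.9 kcal/mol higher, in electronic energy in the gas phase.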